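`C[Si](C)(C)C[C@@H:9]1[CH2:7][CH:3]=[N:8]1`

The bond that has to break here is C7-C9, and it stands in this reaction: `C[Si](C)(C)C[C@@H:9]1[CH2:7][CH:3]=[N:8]1>>C[Si](C)(C)C/[CH:9]=[N:8]\[CH:3]=[CH2:7]`. As drawn, from left to right, this step is a four-electron ring opening of a 1-azetine.

Start with the left-hand side. The reactant, `C[Si](C)(C)C[C@@H:9]1[CH2:7][CH:3]=[N:8]1`, is a four-membered ring holding one nitrogen and three carbons. Going round it by label, C9 is joined to C7, C7 to C3, C3 to N8, and N8 back to C9. The one double bond of the ring is C3-N8. C3 carries a single hydrogen, C7 is a plain methylene with two hydrogens, and N8 carries nothing beyond its two ring neighbours. C9 carries one hydrogen and a trimethylsilylmethyl side chain: a methylene joined to a silicon that bears three methyl groups. The silicon therefore stands two bonds away from C9, with the side-chain methylene between them, and it sits on no atom of the ring. C9 is also the stereocentre of the molecule as drawn.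

Now the right-hand side, `[CH2:7]=[CH:3]/[N:8]=[CH:9]\C[Si](C)(C)C`, which is an open chain. Reading along it, the terminal methylene C7 is double-bonded to C3, C3 is singly bonded to N8, and N8 is double-bonded to C9, which still carries its hydrogen and the side chain.

Put the two drawings next to each other and the changes can be read off one at a time. C7-C9 breaks, and it is the one bond of the step that goes altogether. No bond forms between atoms that were unbonded as drawn. The other three bonds join the same atoms on both sides and differ in order. C7-C3 rises to a double bond. N8-C9 rises to a double bond. C3-N8 drops to a single bond. No hydrogen moves: C7 keeps its two, C3 keeps its one, and C9 keeps its one. The side chain comes through as drawn, with its methylene, its silicon and its three methyl groups unchanged. C9 ends up in a double bond, and the stereocentre is gone.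

The question for the path is where along this change the saddle point stands.

At B3LYP-D3(BJ)/def2-SVP in the gas phase: electronic energies, counted from the minimum at the reactant end of the path; a bond's progress is the share made of its change in Wiberg bond order between the path's two ends. The barrier comes to 37.4 kcal/mol, the reaction energy to -8.3 kcal/mol. The saddle point has C7-C9 at 2.17 Å (bond order 0.54). There the breaking bond has come 46% of its way; in its class, 284 steps computed alike, the median is 46% and eight of ten lie between 44% and 50%: this step lies inside that span. These steps split at their median reaction energy, -6.2 kcal/mol: the more downhill half has its saddle points at a median of 45%, the other half at 47%: in this class the bonds have come less far at the saddle points of the more downhill steps; this step is of the more downhill half. Three classes computed alike, in the order of their median reaction energies, each with that median and with the median of how far the bonds have come at its saddle points: 149 steps of the kind a 1,3-dipolar cycloaddition of a nitrile imine to an alkyne: -107.9 kcal/mol, 15%; 195 steps of the kind a rearrangement of an isocyanide to a nitrile: -19.3 kcal/mol, 61%; this step's own class, 284 steps: -6.2 kcal/mol, 46%. On a next step of this step's class allow for 4 points to either side of the class's median: eight of ten or more of its steps lie within that; less far the more downhill that next step is.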